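`COC(OC)[C:5]([N:7](C)[CH2:2][CH:3]=[CH2:8])=[CH2:1]`

Question: what does replacing the dimethoxymethyl group on C5 of `[CH2:8]=[CH:3][CH2:2][N:7](C)[C:5](=[CH2:1])C(OC)OC` with the ethoxycarbonyl group of `C=CCN(C)C(=C)C(=O)OCC` do to the barrier of the rearrangement, and what differs at the two transition states?

As drawn, C5 in each reactant is joined by a double bond to the methylene end C1, by a single bond to N7, and to the varied group. N7 also bears a methyl group and the allyl chain that runs from C2 through C3 to C8. In the step, C1-C8 forms and N7-C2 breaks. C5-N7 rises to a double bond and C1-C5 drops to a single bond, while C2-C3 rises to a double bond and C3-C8 drops to a single bond. The reacting atoms form a chair ring of six atoms. The one change therefore stands on a reacting atom, next to C1, which gains a bond, and next to N7, which loses one.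

The forecaster reasoned that the dimethoxymethyl group would not conjugate with the C1-C5 double bond. It mistakenly expected the nitrogen lone pair of the other member to reach the ester carbonyl through C5 and C1 (with N7 and the ester both on C5, the lone pair reaches C1 but not the carbonyl), and it thought this would give that reactant extra stabilization. The forecaster argued that most of this supposed conjugation would be gone at the transition state. It concluded that the dimethoxymethyl member would have the lower barrier, with a gap set by that lost conjugation.

Barriers are counted from the reactant at its lowest located minimum; unless something else is named they are given in electronic energy, in the gas phase, at ωB97M-V/def2-TZVP//B3LYP-D3(BJ)/def2-SVP. The blind forecast that the dimethoxymethyl member would have the lower barrier does not hold: the barrier in electronic energy above the reactant at its lowest located minimum at ωB97M-V/def2-TZVP//B3LYP-D3(BJ)/def2-SVP in the gas phase for the dimethoxymethyl member, 39.5 kcal/mol, is higher than that for the ethoxycarbonyl member, 35.9 kcal/mol. On the size of the gap, the blind forecast of 3.0 kcal/mol for the gap by which the dimethoxymethyl member would lie below the other, both barriers taken in electronic energy above the reactant at its lowest located minimum at ωB97M-V/def2-TZVP//B3LYP-D3(BJ)/def2-SVP in the gas phase, came out 6.6 kcal/mol too large. In the calculation, the barrier in electronic energy above the reactant at its lowest located minimum at ωB97M-V/def2-TZVP//B3LYP-D3(BJ)/def2-SVP in the gas phase of the ethoxycarbonyl member lies 3.6 kcal/mol below that of the dimethoxymethyl member. A second pair of barriers stands beside these: the barrier in electronic energy above the reactant at its lowest located minimum at B3LYP-D3(BJ)/def2-SVP in the gas phase for the dimethoxymethyl member, 36.3 kcal/mol, is higher than that for the ethoxycarbonyl member, 33.1 kcal/mol.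

Charges are IAO charges and bond orders are Wiberg bond orders in the IAO basis, at B3LYP-D3(BJ)/def2-SVP. The bond to ask about next is N7-C2, on the nitrogen attached to C5. N7-C2 at the transition state of the ethoxycarbonyl member, 1.94 Å, is shorter than that bond at the transition state of the dimethoxymethyl member, 2.00 Å. The new bond starts at C1, the other neighbour of C5. C1-C8 at the transition state of the dimethoxymethyl member, 2.21 Å, is longer than that bond at the transition state of the ethoxycarbonyl member, 2.10 Å. Set against each other, N7-C2 and C1-C8 are about equally far along at the transition state of the ethoxycarbonyl member. Along the path, the transition state is central in both members.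

Charges come next, on the two atoms beside C5. The charge on C1 at the transition state of the ethoxycarbonyl member, -0.26 e, is more positive than that at the transition state of the dimethoxymethyl member, -0.29 e, and the charge on N7 at the transition state of the dimethoxymethyl member, -0.26 e, is more negative than that at the transition state of the ethoxycarbonyl member, -0.23 e. At the two ends of the allyl unit, the two members are about the same in the charge on C2 and the charge on C8, all at the transition state.

Each product keeps the varied group on C5, now doubly bonded to N7. For the end of the step, the reaction energy in electronic energy between the separate, relaxed molecules of the two sides at ωB97M-V/def2-TZVP//B3LYP-D3(BJ)/def2-SVP in the gas phase for the dimethoxymethyl member, -7.4 kcal/mol, and that for the ethoxycarbonyl member, -6.9 kcal/mol, are about the same.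

Does the C1-C8 distance at the transition state go along with the barrier here?

In this pair the lower barrier in electronic energy above the reactant at its lowest located minimum at ωB97M-V/def2-TZVP//B3LYP-D3(BJ)/def2-SVP in the gas phase goes with the shorter C1-C8 distance at the transition state.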